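Question: which bonds change, and between which atoms, in the reaction `N#C[C:3]1=[CH:6]C[CH:5]=[CH:7]1.N#C[C:1]#[CH:4]>>N#C[C:3]1=[CH:7][C@H:5]2C[C@@H:6]1[C:1](C#N)=[CH:4]2`?

The ring of reacting atoms at the saddle point has six members, C6, C3, C7, C5, C4 and C1, and every bond that changes lies in this ring. The step drawn here, read from left to right, is a Diels-Alder reaction with an alkyne as the dienophile.

The diene, `N#C[C:3]1=[CH:6]C[CH:5]=[CH:7]1`, is a cyclopentadiene: its five-membered ring holds C3, C6, an unlabelled methylene carbon, C5 and C7. Its double bonds are C3-C6 and C5-C7, and the single bond C3-C7 joins them. C6 and C5 are the ends of the diene; each bears one hydrogen and each is bonded to the methylene carbon. The cyano group stands on C3, an inner carbon of the diene, and the other inner carbon, C7, bears one hydrogen.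

The dienophile, `N#C[C:1]#[CH:4]`, is cyanoacetylene. A triple bond joins C1 and C4; C1 bears a cyano group and C4 bears one hydrogen.

Two bonds form, C6-C1 and C5-C4, and each joins an end of the diene to a carbon of the alkyne. C3-C7 rises to a double bond. C6-C3 drops to a single bond, and C7-C5 drops to a single bond. C1-C4 drops to a double bond.

The product, `N#C[C:1]1=[CH:4][C@H:5]2[CH:7]=[C:3](C#N)[C@@H:6]1C2`, is bicyclic. C6 and C5 are its bridgehead carbons, each with one hydrogen, and the methylene carbon is the one-atom bridge between them. C3 and C1 each bear a cyano group and each stand in a double bond, C3 to C7 and C1 to C4.

B3LYP-D3(BJ)/def2-SVP, gas phase, for energies, geometries and harmonic frequencies alike; in this class two molecules meet at the saddle point, and both barriers count from the separated molecules. The energy that vibrations keep at absolute zero, the zero-point energy, differs between starting point and saddle point: that difference is added. In electronic energy 12.7 kcal/mol, with zero-point energy 13.9 kcal/mol: this reaction's correction comes to +1.2 kcal/mol. Four in five of 78 counted reactions of the class show a correction from +0.6 kcal/mol to +1.2 kcal/mol, median +1.0 kcal/mol. Among these reactions a correction of +1.0 kcal/mol brought the electronic barrier to the one with zero-point energy, within a margin of 0.4 kcal/mol, in at least four cases in five. This reaction's own sum, 13.7 kcal/mol, misses the computed 13.9 kcal/mol by 0.2 kcal/mol: inside the margin.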